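How high is the barrier of the step `C[CH2:3][OH:8].C[C@@H](C1OCCO1)[CH:6]=[O:4]>>C[CH:3]=[O:8].C[C@@H](C1OCCO1)[CH2:6][OH:4]`, and what does that figure depend on? C3 of `C[CH2:3][OH:8]` carries a methyl group, H3 and O8, and O8 carries H8. C6 of `C[C@H]([CH:6]=[O:4])C1OCCO1` is double-bonded to O4 and joined to a carbon bearing a methyl group and a ring. That ring, as drawn, has five members, two of them oxygens. Across the arrow, H3-C6 and H8-O4 form, while H3-C3 and O8-H8 break. C3-O8 rises to a double bond and C6-O4 drops to a single bond.

The step drawn here, read from left to right, is an uncatalysed transfer of two hydrogens from an alcohol to a carbonyl group.

The forecaster reasoned that no metal, acid or base was there to help. It argued that two strong bonds would have to reorganize at once and that a hydride-like migration between two carbons would carry a large intrinsic cost. It thought the methyl group on C3 would help a little. From these costs the forecaster inferred a figure for the barrier. For the reaction energy the forecaster reasoned that a carbon-hydrogen bond and an oxygen-hydrogen bond would merely be exchanged for their counterparts on the other molecule. It expected a near balance. The product alcohol should form an internal contact from its new hydroxyl group to a ring oxygen, and that contact should tip the step slightly downhill.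

For the numbers, the level is ωB97M-V/def2-TZVP//B3LYP-D3(BJ)/def2-SVP in the gas phase, the energies are given in electronic energy and a barrier is counted from the separated molecules, unless something else is named. The calculation has the step pass over a barrier of 26.1 kcal/mol above the separated molecules, in electronic energy at ωB97M-V/def2-TZVP//B3LYP-D3(BJ)/def2-SVP in the gas phase. As for that climb, the blind forecast of 38.0 kcal/mol for the barrier in electronic energy above the separated molecules at ωB97M-V/def2-TZVP//B3LYP-D3(BJ)/def2-SVP in the gas phase was 11.9 kcal/mol too high.

The count can start elsewhere. The other starting point yields a barrier of 33.6 kcal/mol above the complex of the two partners, in electronic energy at ωB97M-V/def2-TZVP//B3LYP-D3(BJ)/def2-SVP in the gas phase. The distance between the two zeros can also be stated on the geometry's own level. Counted from the complex of the two partners the barrier in electronic energy at B3LYP-D3(BJ)/def2-SVP in the gas phase is 11.2 kcal/mol higher than counted from the separated molecules. One caution: in a basis of this size each partner borrows the other's basis functions once the two are close, which lowers the complex and the transition state by a few kcal/mol against the separated molecules (basis-set superposition).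

Now the geometries stay in place and the method changes. With the saddle point and the minima on both sides kept as optimised at B3LYP-D3(BJ)/def2-SVP, the barrier in electronic energy above the separated molecules in the gas phase comes to 16.4 kcal/mol at B3LYP-D3(BJ)/def2-SVP, 24.8 kcal/mol at M06-2X/def2-TZVP, 19.1 kcal/mol at PBE0-D3(BJ)/def2-TZVP, 25.1 kcal/mol at ωB97X-D/def2-TZVP and 26.1 kcal/mol at ωB97M-V/def2-TZVP. Each method can also be compared directly with the one that supplied the geometries. Set against B3LYP-D3(BJ)/def2-SVP, M06-2X/def2-TZVP//B3LYP-D3(BJ)/def2-SVP raises the barrier, counted from the separated molecules, by 8.4 kcal/mol; both barriers are in electronic energy in the gas phase. Next, set against B3LYP-D3(BJ)/def2-SVP, PBE0-D3(BJ)/def2-TZVP//B3LYP-D3(BJ)/def2-SVP raises the barrier, counted from the separated molecules, by 2.7 kcal/mol; both barriers are in electronic energy in the gas phase. Then, set against B3LYP-D3(BJ)/def2-SVP, ωB97X-D/def2-TZVP//B3LYP-D3(BJ)/def2-SVP raises the barrier, counted from the separated molecules, by 8.7 kcal/mol; both barriers are in electronic energy in the gas phase.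

The surroundings can change as well. Going from the gas phase to a conductor-like polarizable continuum model of acetonitrile at B3LYP-D3(BJ)/def2-SVP, in electronic energy, raises the barrier, counted from the separated molecules, by 2.6 kcal/mol, and going from the gas phase to the SMD (solvation model based on density) continuum model of acetonitrile at B3LYP-D3(BJ)/def2-SVP, in electronic energy, raises the barrier, counted from the separated molecules, by 2.0 kcal/mol. Likewise, going from the gas phase to a conductor-like polarizable continuum model of toluene at B3LYP-D3(BJ)/def2-SVP, in electronic energy, raises the barrier, counted from the separated molecules, by 1.5 kcal/mol, and going from the gas phase to the SMD (solvation model based on density) continuum model of toluene at B3LYP-D3(BJ)/def2-SVP, in electronic energy, raises the barrier, counted from the separated molecules, by 1.3 kcal/mol.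

The step leads to its products. It closes with a reaction energy of -3.8 kcal/mol between the separate, relaxed molecules of the two sides, in electronic energy at ωB97M-V/def2-TZVP//B3LYP-D3(BJ)/def2-SVP in the gas phase. The blind forecast of -3.0 kcal/mol for the reaction energy in electronic energy between the separate, relaxed molecules of the two sides at ωB97M-V/def2-TZVP//B3LYP-D3(BJ)/def2-SVP in the gas phase was 0.8 kcal/mol too high, which counts as a hit. The path shows a reaction energy of -2.3 kcal/mol between the minima at the two ends of the path, in electronic energy at ωB97M-V/def2-TZVP//B3LYP-D3(BJ)/def2-SVP in the gas phase. The calculation also has a reaction energy of -2.4 kcal/mol between the minima at the two ends of the path, in electronic energy at B3LYP-D3(BJ)/def2-SVP in the gas phase.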